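What the forecaster could see were two structures, the bonds that change, the level and the medium. What it could not see was any number: no energy, no length, no charge. The reaction as drawn is `N#CC/[CH:9]=[S+:1]/[O-:7].CC[C:2]#[C:3]C(=O)OC>>CC[C:2]1=[C:3](C(=O)OC)[C@H:9](CC#N)[S:1][O:7]1`. As drawn, from left to right, this step is a 1,3-dipolar cycloaddition of a sulfine (a thiocarbonyl oxide) to an alkyne. Partner A is `N#CC/[CH:9]=[S+:1]/[O-:7]`, which bears S1, O7 and C9, and partner B is `CC[C:2]#[C:3]C(=O)OC`, which bears C2 and C3.

What can anyone read off the drawing? In partner A, C9 bears the cyanomethyl group and is doubly bonded to S1, which carries O7. In partner B, C3 bears the ester group and C2 bears the ethyl group. Two bonds form, C9-C3 and O7-C2, so a ring of five atoms closes. C9-S1 drops to a single bond, and the triple bond C3-C2 is drawn as a double bond in the product.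

The forecaster reasoned that the ester group would make C3 the more electrophilic end of the alkyne (a mistake, as the ester makes the far carbon, C2, the more electrophilic), and that C9 would be the nucleophilic end of the dipole. So it expected C9-C3 to be the shorter forming bond at the transition state and O7-C2 to stay longer. The forecaster judged partner A a moderately reactive dipole and partner B a poorer dipolarophile than an alkene, and it expected a barrier in keeping with both. The forecaster concluded that the transition state would be central along the path.

What has to be established before any of this can be tested? First, whether one saddle point really joins the two sides, or whether the path pauses at an intermediate. The path runs in one stage, and the saddle point carries a single imaginary frequency of 364i cm-1.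

Next, the distances. Take the carbon-carbon bond, where the optimised structure has C9-C3 measuring 2.30 Å at the transition state. The forecast of 2.15 Å for C9-C3 was 0.15 Å too short, which counts as a hit. Now the bond to oxygen, where the same structure has O7-C2 measuring 2.12 Å. The forecast of 2.45 Å for O7-C2 was 0.33 Å too long. The guess that C9-C3 would be the shorter forming bond does not hold: O7-C2 is the shorter. A distance needs an end point for scale, and here the path closes with C9-C3 measuring 1.52 Å at the product end of the path and O7-C2 measuring 1.34 Å.

How high is the climb to that saddle point, and how much does the answer depend on the method? What follows is electronic energy at ωB97M-V/def2-TZVP on geometries from B3LYP-D3(BJ)/def2-SVP in the gas phase wherever nothing else is named, with each barrier counted from the separated molecules. On the geometries optimised at B3LYP-D3(BJ)/def2-SVP, the saddle point's and those of the minima on both sides, the barrier in electronic energy above the separated molecules in the gas phase comes to 3.3 kcal/mol at B3LYP-D3(BJ)/def2-SVP, 11.9 kcal/mol at B3LYP-D3(BJ)/def2-TZVP, 11.5 kcal/mol at ωB97X-D/6-311+G(d,p), 8.8 kcal/mol at ωB97X-D/def2-SVP and 14.1 kcal/mol at ωB97M-V/def2-TZVP. The blind forecast of 19.0 kcal/mol for the barrier in electronic energy above the separated molecules at ωB97M-V/def2-TZVP//B3LYP-D3(BJ)/def2-SVP in the gas phase was 4.9 kcal/mol too high.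

What is the balance of the whole step? The calculation arrives at a -65.9 kcal/mol reaction energy in electronic energy between the separate, relaxed molecules of the two sides at ωB97M-V/def2-TZVP//B3LYP-D3(BJ)/def2-SVP in the gas phase. Which pair of frontier orbitals lies closer across the two partners? The gap from the HOMO of partner B to the LUMO of partner A at B3LYP-D3(BJ)/def2-SVP, 4.8 eV, is smaller than the gap from the HOMO of partner A to the LUMO of partner B at B3LYP-D3(BJ)/def2-SVP, 6.3 eV.

That leaves the state of the electrons and the bonds at the saddle point, and the terms need fixing first: charges are IAO charges and bond orders are Wiberg bond orders in the IAO basis, at B3LYP-D3(BJ)/def2-SVP. Has charge passed between the partners? The structure shows a net charge of -0.01 e on partner A at the transition state and a net charge of 0.01 e on partner B at the transition state. And the forming bonds themselves? The bond order of C9-C3 at the transition state, 0.29, and that of O7-C2, 0.30, are about the same. The bonds inherited from the two molecules stand at C9-S1 with a bond order of 1.39 at the transition state, C3-C2 with a bond order of 2.36 and S1-O7 with a bond order of 1.15.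

How much of the way to the product does that amount to? C9-C3 has covered 29% of the way to its product bond order, and O7-C2 has covered 26% of the way to its product bond order. The two forming bonds have made 28% of their change in bond order on average. Where on the path, then, does the saddle point stand? The blind forecast that the transition state would be central does not hold: the transition state is early.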